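`COc1cccc([C:8](=[CH2:9])[N-:1][N+:6]#[C:5]C)c1`

Which bonds among C5, C9, C8, N1 and N6 have to be made and broken in `COc1cccc([C:8](=[CH2:9])[N-:1][N+:6]#[C:5]C)c1>>COc1cccc([C:8]2=[N:1][N:6]=[C:5](C)[CH2:9]2)c1`?

As drawn, from left to right, this step is a 1,5-electrocyclisation of an N-vinyl nitrile imine.

C5-C9 is the one bond that has to be made, and no bond among these atoms is broken outright; every other change is a change of bond order. C5-N6 drops from a triple to a double bond. N1-C8 rises to a double bond. C8-C9 drops to a single bond. N1-N6 is drawn as a single bond on both sides of the arrow.

The reactant is an open chain of five atoms, read from one end as C9, C8, N1, N6 and C5. It carries a formal negative charge on N1 and a formal positive charge on N6, and these two charges cancel, so the molecule as a whole is neutral. C9 is a methylene end with two hydrogens, doubly bonded to C8. C8 bears no hydrogen; its third substituent is an aryl group, a benzene ring with a methoxy group meta to the point of attachment. N1 and N6 bear no substituent and no hydrogen, and each is bonded within the chain alone. C5, at the far end, is triply bonded to N6 and carries a methyl group. The two ends of the chain, C9 and C5, are therefore the two atoms of the new bond.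

The product is an isomer of the reactant: a five-membered ring closed by C5-C9, with no formal charge on any atom. C9 is now a ring methylene that still bears both its hydrogens, and the ring holds two double bonds, one at C8 and one at C5.

B3LYP-D3(BJ)/def2-SVP for energies, geometries and harmonic frequencies alike, an ideal gas at 298.15 K and 1 atm; in this class one molecule passes through the saddle point, and barriers count from the reactant at its lowest located minimum. Added here are the changes in zero-point energy and thermal enthalpy and the entropy term, which is minus the temperature times the change in entropy. The barrier goes from 16.6 kcal/mol in electronic energy to 17.3 kcal/mol in free energy: by +0.7 kcal/mol. By itself the entropy term is +2.1 kcal/mol: on one molecule's way to the saddle point, translation and nearly all rotation stay as they were. 99 reactions counted for the class: a median correction of +0.7 kcal/mol, four in five between -0.1 kcal/mol and +1.2 kcal/mol; here it lies inside that range. Adding 0.7 kcal/mol to the electronic barrier of each of these reactions gave the one in free energy to within 0.8 kcal/mol in at least four cases in five: the margin to keep. Here: 16.6 kcal/mol plus 0.7 kcal/mol makes 17.3 kcal/mol, against 17.3 kcal/mol computed: 0.0 kcal/mol apart, inside the margin.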